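`CCOC(=O)[C:8]1=[C:9](C)[CH2:3][N:7]=[N:4][CH2:5]1>>CCOC(=O)[C:8]([C:9](C)=[CH2:3])=[CH2:5].[N:7]#[N:4]`

`CC(=O)O[C:8]1=[C:9](C)[CH2:3][N:7]=[N:4][CH2:5]1>>CC(=O)O[C:8]([C:9](C)=[CH2:3])=[CH2:5].[N:7]#[N:4]`

The two reactions shown share their class: either one, taken from left to right as drawn, is a retro-Diels-Alder loss of dinitrogen from a 3,6-dihydropyridazine to a diene.

One thing differs between the two: the group on C8, ethoxycarbonyl in the ethoxycarbonyl member and acetoxy in the acetoxy member. In the ethoxycarbonyl member, C8 is bonded to the carbonyl carbon of the group; in the acetoxy member, C8 is bonded to an oxygen atom, and that oxygen carries the carbonyl carbon. Left-hand side, both members: a single molecule with a six-membered ring that holds two adjacent nitrogens. In that ring, C9-C8 and N4-N7 are drawn as double bonds. Right-hand side, both members: two molecules, an open-chain diene carrying the group, and dinitrogen. Gone on the right: C3-N7 and C5-N4, so the ring is open. C3-C9 rises to a double bond, and so does C8-C5. N4-N7 rises to a triple bond. C9-C8 drops to a single bond. Position of the group, same on both sides: it stands on C8, the atom shared by C9-C8 and C8-C5. C8 is also next to C5, one of the two carbons that is cut from nitrogen, and two bonds from C3, the other. On the right, C8 is an inner carbon of the diene, with C5 as its methylene end.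

Either member's reaction energy is a difference between the separate, relaxed molecules of the two sides: right-hand side less left-hand side; the same structures, those optimised in the gas phase, are used in both media; lower means more negative or less positive, and a lower member is named only where the two differ by more than 1.0 kcal/mol; the level B3LYP-D3(BJ)/def2-SVP and electronic energy are common to the four reaction energies.

The ethoxycarbonyl member has a reaction energy of -25.8 kcal/mol in the gas phase, the acetoxy member one of -29.7 kcal/mol: the acetoxy member is lower in reaction energy by 3.9 kcal/mol.

For the reaction energy in a conductor-like polarizable continuum model of acetonitrile the calculation returns -22.3 kcal/mol for the ethoxycarbonyl member and -27.3 kcal/mol for the acetoxy member; the two differ by 5.0 kcal/mol, with the acetoxy member the lower.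

Run the acetoxy member's reaction forwards and the ethoxycarbonyl member's backwards, on paper: the energy of that exchange is the acetoxy member's reaction energy less the ethoxycarbonyl member's.

The shifts from the gas phase to the conductor-like model of acetonitrile are +3.5 kcal/mol (the ethoxycarbonyl member) and +2.4 kcal/mol (the acetoxy member); the difference was -3.9 kcal/mol and becomes -5.0 kcal/mol: a change of 1.1 kcal/mol.

For 315 pairs from 253 reactions of the class, a pair's difference changes by a median of 0.4 kcal/mol, against 3.2 kcal/mol for a reaction energy alone, both as sizes; in eight pairs out of ten the change is 0.8 kcal/mol or less; a lower member is named in the gas phase in 240 pairs; in the conductor-like model of acetonitrile that member stays lower in 221, gives way in 1, and the call is too close in 18; this pair was itself counted.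

If a further pair from the class is to be judged, take the difference in the conductor-like model of acetonitrile to be its value in the gas phase: within 0.8 kcal/mol of that value eight times out of ten; the lower member stays the lower in 221 of 240 pairs that can be ranked; single reaction energies are shifted at least twice as much, 3.2 kcal/mol against 0.4 kcal/mol in the median; the counts compare one setting with the other and give no verdict on the continuum model.

Held against that rule, this pair's difference changes by 1.1 kcal/mol, outside the rule's 0.8 kcal/mol; and the acetoxy member keeps the lower reaction energy from the gas phase to the conductor-like model of acetonitrile.

How often such an estimate holds was counted on some computed cases of the class; for further cases it may hold less often.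

On the same geometries the more reliable ωB97M-V/def2-TZVP gives gas-phase reaction energies of -31.8 kcal/mol for the ethoxycarbonyl member and -35.6 kcal/mol for the acetoxy member.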